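Let us begin with what the forecaster had on the board: two structures, the bonds that change, the level and the medium, and not one number from the calculation. It could not see a saddle point, a length or an energy. We draw what it saw, with labels on the reacting atoms: `O=c1o[cH:1][c:5](C(F)(F)F)[cH:9][cH:7]1.C[C:6]#[C:8]C=O>>C[C:6]1=[C:8](C=O)[C@@H:1]2OC(=O)[C@H:7]1[CH:9]=[C:5]2C(F)(F)F`. As drawn, from left to right, this step is a Diels-Alder reaction of a 2-pyrone with an alkyne. Partner A is `O=c1[cH:7][cH:9][c:5](C(F)(F)F)[cH:1]o1`, which bears C1, C5, C7 and C9, and partner B is `C[C:6]#[C:8]C=O`, which bears C6 and C8.

Let us walk round the ring of partner A. C1 sits next to the ring oxygen, and C7 sits next to the lactone carbonyl carbon. C5, between C1 and C9, bears the trifluoromethyl group. In partner B, C6 carries the methyl group and C8 carries the aldehyde. As drawn, two bonds form, C7-C6 and C1-C8, and the ring oxygen and the carbonyl stay in place as a lactone bridge. In the product C9 and C5 share a double bond, and so do C6 and C8.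

So what would one forecast from this alone? The forecaster judged both partners to be electron-poor. It reasoned that the lactone carbonyl and the trifluoromethyl group pulled density out of partner A, and that the aldehyde activated partner B. It mistook C1 for the most nucleophilic end of partner A, which in this pyrone is C7, and it thought C6 was the most electrophilic carbon of partner B. From this mistaken view of C1, the forecaster concluded that joining C1 to C8 was the less favourable polarity match, and that this supposed mismatch should raise the barrier. The forecaster expected C1-C8 to be the shorter new bond, since C1, on the same mistaken view, should be the better source of electrons, and since C8 should be less encumbered. It also reasoned that the methyl group on C6 would push the C7-C6 contact out. The forecaster argued that a linear alkyne and a nearly planar ring should need little distortion before bonding begins. It concluded that the transition state should be central on the path.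

Now we turn to the calculation. As a convention for the energies, what follows is electronic energy at ωB97M-V/def2-TZVP on geometries from B3LYP-D3(BJ)/def2-SVP in the gas phase wherever nothing else is named, with each barrier counted from the complex of the two partners. Taking the overall course of the reaction, the path runs in one stage. How high is the climb from the complex? On the geometries optimised at B3LYP-D3(BJ)/def2-SVP, the saddle point's and those of the minima on both sides, the barrier in electronic energy above the complex of the two partners in the gas phase comes to 24.7 kcal/mol at B3LYP-D3(BJ)/def2-SVP, 26.6 kcal/mol at M06-2X/6-311+G(d,p), 27.6 kcal/mol at M06-2X/def2-TZVP, 21.3 kcal/mol at PBE0-D3(BJ)/def2-SVP and 27.2 kcal/mol at ωB97M-V/def2-TZVP. The blind forecast of 28.0 kcal/mol for the barrier in electronic energy above the complex of the two partners at ωB97M-V/def2-TZVP//B3LYP-D3(BJ)/def2-SVP in the gas phase lies 0.8 kcal/mol over the calculated value and counts as a hit. On the other side of the saddle comes a reaction energy in electronic energy between the minima at the two ends of the path at ωB97M-V/def2-TZVP//B3LYP-D3(BJ)/def2-SVP in the gas phase that comes to -36.2 kcal/mol.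

Where does the cost sit in the two partners? The electronic distortion energy of partner A at B3LYP-D3(BJ)/def2-SVP in the gas phase, 20.6 kcal/mol, is larger than that of partner B, 14.6 kcal/mol. Set against these stands an electronic interaction energy of -21.1 kcal/mol between the two distorted partners at the transition state at B3LYP-D3(BJ)/def2-SVP in the gas phase.

Let us look at the saddle point itself and take the methyl-bearing carbon's contact with the ring. The optimised structure has C7-C6 measuring 2.41 Å at the transition state. The forecast of 2.32 Å for C7-C6 is 0.09 Å shorter than the calculated value and counts as a hit. Then we come to the aldehyde-bearing carbon and its partner on the ring, where the saddle point shows C1-C8 measuring 2.06 Å. The forecast of 2.20 Å for C1-C8 is 0.14 Å longer than the calculated value and counts as a hit. For comparison we write the finished bonds beside these, with C7-C6 measuring 1.53 Å at the product end of the path and C1-C8 measuring 1.52 Å.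

One definition before we go on: by bond order is meant the Wiberg bond order in the IAO basis, by charge the IAO charge, at B3LYP-D3(BJ)/def2-SVP. How far have the two new bonds come at the saddle point? The bond order of C1-C8 at the transition state, 0.40, is larger than that of C7-C6, 0.26. C7-C6 has made 27% of its change in bond order at the transition state, and C1-C8 has made 40% of its change in bond order. On average the two forming bonds stand at 34% of their change in bond order. Around the ring of partner A we find a bond order of 1.41 for C9-C5, a bond order of 1.44 for C7-C9 and a bond order of 1.30 for C5-C1. Partner B, for its part, shows a bond order of 2.28 for C6-C8. That leaves the look of the saddle point as a whole: the blind forecast that the transition state would be central does not hold: this is an early transition state.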